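Notes for later, on one step: `Fc1cccc([C:7]2=[CH:6][C@@H:1]([B:5]3OCCO3)[CH:2]=[CH:8]2)c1>>Fc1cccc([C:7]2=[CH:8][C@H:2]([B:5]3OCCO3)[CH:1]=[CH:6]2)c1`.

The forecaster thought of the empty boron orbital straight away. It pictured that orbital bridging C1 and C2 at the transition state and reaching both carbons at once. It pictured the ring carbons sharing a delocalised electron distribution at that point.

Here is what the drawing itself gives, for my own reference. The carbon ring has five members. On the left boron sits on C1, and on the right it sits on C2. Each side has one saturated ring carbon, and that carbon is the one bearing boron. B5-C1 breaks and B5-C2 forms. C7-C6 drops to a single bond, and so does C2-C8. C1-C6 rises to a double bond, and so does C8-C7. The fluorophenyl group stays on C7 on both sides. Boron carries two oxygens, and these close a second ring with two further carbons.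

The forecaster reasoned that those two oxygens would feed lone pairs into the empty orbital and weaken its Lewis acidity. It expected a bridge less stabilising than with plain alkyl groups on boron, and that should raise the barrier. The forecaster judged that the fluorophenyl group would do little beyond slightly stabilising the delocalised transition state. It reasoned that the shift should be close to thermoneutral, since reactant and product would share one connectivity pattern around the aryl group and boron. It reasoned that a thermoneutral migration of this kind should pass through a symmetric, central transition state. It expected the two boron-carbon distances to be nearly equal, each stretched beyond a normal single bond and still within bonding range. The forecaster inferred one figure for the barrier and one shared distance for B5-C1 and B5-C2, and it expected a central transition state.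

The step drawn here, read from left to right, is a [1,5]-sigmatropic shift of a boryl group around a cyclopentadiene ring.

The two sides of this step are mirror images of one molecule, which a drawing without stereo marks does not show: the step is degenerate.

Now the saddle point itself, geometry before any energy. The calculation locates it with a single imaginary frequency of 389i cm-1. What stretches in that mode? Of the stretching of the two forming and breaking bonds in the imaginary mode, B5-C2 makes up 52%. Of the stretching of the two forming and breaking bonds in the imaginary mode, B5-C1 makes up 48%.

Next come the boron-carbon contacts, one bond at a time, beginning with the breaking bond. The optimised reactant has a B5-C1 distance of 1.58 Å at the reactant end of the path, and the path reaches a B5-C1 distance of 1.76 Å at the transition state. The forecast of 2.10 Å for B5-C1 is 0.34 Å longer than the calculated value.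

On the forming side, the structure shows a B5-C2 distance of 1.78 Å. The forecast of 2.10 Å for B5-C2 is 0.32 Å longer than the calculated value. The path ends with a B5-C2 distance of 1.58 Å at the product end of the path. Side by side, B5-C2 at the transition state, 1.78 Å, and B5-C1, 1.76 Å, are about the same.

Distances alone leave the electronic side open, so bond orders and charges are next. For these, the charges are IAO charges and the bond orders are of Wiberg's kind, in the IAO basis, at B3LYP-D3(BJ)/def2-SVP. The two boron-carbon contacts carry a bond order of 0.50 for B5-C2 at the transition state and a bond order of 0.52 for B5-C1. Around the ring the calculation has a bond order of 1.30 for C1-C6 and a bond order of 1.32 for C2-C8. Two further ring bonds show a bond order of 1.39 for C8-C7 and a bond order of 1.40 for C7-C6.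

Charges, then, each beside its value in the reactant. The migrating atom appears as B5 with a charge of 0.50 e at the reactant end of the path and B5 with a charge of 0.50 e at the transition state. The ring carbon that gives up boron appears as C1 with a charge of -0.26 e at the reactant end of the path and C1 with a charge of -0.20 e at the transition state. The ring carbon that takes boron appears as C2 with a charge of -0.14 e at the reactant end of the path and C2 with a charge of -0.20 e at the transition state.

How far along is the step at the saddle point? B5-C2 has covered 53% of the way to its product bond order, and B5-C1 has covered 45% of the way to its product bond order. The two forming and breaking bonds have made 49% of their change in bond order on average. The blind forecast that the transition state would be central holds: the saddle point is central. Along the path the bonds change in one stage.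

The remaining question is the height of the step. For the energies, here the level is ωB97M-V/def2-TZVP//B3LYP-D3(BJ)/def2-SVP in the gas phase, energies are told in electronic energy and a barrier is measured from the minimum at the reactant end of the path, save where something else is named. A check on the medium comes before the barrier itself. Going from the gas phase to a conductor-like polarizable continuum model of acetonitrile at B3LYP-D3(BJ)/def2-SVP, in electronic energy, moves the barrier, counted from the reactant at its lowest located minimum, by 0.0 kcal/mol: the two values count as about the same. Going from the gas phase to the SMD (solvation model based on density) continuum model of acetonitrile at B3LYP-D3(BJ)/def2-SVP, in electronic energy, moves the barrier, counted from the reactant at its lowest located minimum, by 0.2 kcal/mol: the two values count as about the same. Going from the gas phase to a conductor-like polarizable continuum model of toluene at B3LYP-D3(BJ)/def2-SVP, in electronic energy, moves the barrier, counted from the reactant at its lowest located minimum, by 0.0 kcal/mol: the two values count as about the same. Going from the gas phase to the SMD (solvation model based on density) continuum model of toluene at B3LYP-D3(BJ)/def2-SVP, in electronic energy, moves the barrier, counted from the reactant at its lowest located minimum, by 0.1 kcal/mol: the two values count as about the same.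

Last, the barrier across the methods. On the geometries optimised at B3LYP-D3(BJ)/def2-SVP, the saddle point's and those of the minima on both sides, the barrier in electronic energy above the minimum at the reactant end of the path in the gas phase comes to 13.4 kcal/mol at B3LYP-D3(BJ)/def2-SVP, 14.1 kcal/mol at B3LYP-D3(BJ)/6-31G(d), 15.0 kcal/mol at B3LYP-D3(BJ)/def2-TZVP, 12.2 kcal/mol at M06-2X/def2-TZVP and 13.5 kcal/mol at ωB97M-V/def2-TZVP. The blind forecast of 20.0 kcal/mol for the barrier in electronic energy above the minimum at the reactant end of the path at ωB97M-V/def2-TZVP//B3LYP-D3(BJ)/def2-SVP in the gas phase lies 6.5 kcal/mol over the calculated value.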